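Trimethylsilyl member: `C[Si](C)(C)[C:4]([CH:3]=[CH2:9])=[CH2:8].C[C:1]#[C:6]C#N>>C[Si](C)(C)[C:4]1=[CH:3][CH2:9][C:6](C#N)=[C:1](C)[CH2:8]1`

Ethyl member: `CC[C:4]([CH:3]=[CH2:9])=[CH2:8].C[C:1]#[C:6]C#N>>CC[C:4]1=[CH:3][CH2:9][C:6](C#N)=[C:1](C)[CH2:8]1`

Read from left to right, both reactions drawn here are of one class: each is a Diels-Alder reaction with an alkyne as the dienophile.

The two drawings differ at one place: the trimethylsilyl member has a trimethylsilyl group on C4, and the ethyl member has an ethyl group on that carbon. Each diene is a chain of four carbons, with C8 and C9 as its methylene ends and C3 and C4 as its inner carbons. The partner in both reactions is the same small alkyne: C1 carries a methyl group, C6 carries a cyano group, and C6-C1 is the triple bond. In both reactions two new bonds form, C9-C6 and C8-C1, and no bond breaks outright. In the same step C4-C8 and C9-C3 each drop to a single bond, C3-C4 rises to a double bond, and C6-C1 drops from a triple bond to a double bond. The changed group sits on C4, which takes no new bond to an alkyne carbon. C4 stands next to C8, and C8 does take one. Each product is a ring of six carbons, with double bonds at C3-C4 and C6-C1. The cyano group stays on C6, the methyl group on C1, and the trimethylsilyl or ethyl group on C4.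

The zero of both barriers is the separated molecules; no structure is optimised anew for either level: the geometries are those of B3LYP-D3(BJ)/def2-SVP; the barriers are given in electronic energy, in the gas phase; a gap is called only where it is larger than 1.0 kcal/mol.

At M06-2X/def2-TZVP the barrier is 21.2 kcal/mol for the trimethylsilyl member and 22.6 kcal/mol for the ethyl member, a gap of 1.4 kcal/mol with the trimethylsilyl member as the lower.

The barriers at ωB97M-V/def2-TZVP are 21.1 kcal/mol for the trimethylsilyl member and 22.4 kcal/mol for the ethyl member; between the two lies a gap of 1.3 kcal/mol, the trimethylsilyl member being the lower.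

The trimethylsilyl member's barrier moves by -0.1 kcal/mol from M06-2X/def2-TZVP to ωB97M-V/def2-TZVP, the ethyl member's by -0.2 kcal/mol; taken as the ethyl member's barrier less the trimethylsilyl member's, the gap is +1.4 kcal/mol at M06-2X/def2-TZVP and +1.3 kcal/mol at ωB97M-V/def2-TZVP, a move of 0.1 kcal/mol.

Among 248 counted pairs that 278 reactions of the class form, the same change of level moves a barrier by 0.4 kcal/mol in the median and a pair's gap by 0.2 kcal/mol, sizes without sign; eight of ten gaps move by 0.4 kcal/mol or less; the order that is called at M06-2X/def2-TZVP, in 150 pairs, stands at ωB97M-V/def2-TZVP in 142, is turned round in none and is too close to call in 8; this pair is among those counted.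

With a further pair of the class in view, the gap at ωB97M-V/def2-TZVP is usually found within 0.4 kcal/mol of the gap at M06-2X/def2-TZVP; the barriers themselves move at least twice as far: 0.4 kcal/mol in the median against 0.2 kcal/mol; what is counted is what the change of level does to a pair's gap, not the error of either level.

This pair's own move of the gap, 0.1 kcal/mol, lies within the 0.4 kcal/mol that covers eight cases of ten; the trimethylsilyl member has the lower barrier at M06-2X/def2-TZVP and at ωB97M-V/def2-TZVP alike: the order holds.

How often such an estimate holds was counted on some computed cases of the class; for further cases it may hold less often.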